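Start with the groups around the reacting atoms. In the alcohol `FC(F)[CH2:7][OH:1]`, C7 bears O1, H7 and a difluoromethyl group, and H1 sits on O1. In the ketone `COC(=O)CC[C:8](C)=[O:2]`, C8 bears the carbonyl oxygen O2, a methyl group and a chain that ends in a methyl ester. The step as drawn is `FC(F)[CH2:7][OH:1].COC(=O)CC[C:8](C)=[O:2]>>FC(F)[CH:7]=[O:1].COC(=O)CC[C@H:8](C)[OH:2]`.

As drawn, from left to right, this step is an uncatalysed transfer of two hydrogens from an alcohol to a carbonyl group.

H7 moves from C7 to C8, and H1 moves from O1 to O2. Two bonds form, H7-C8 and H1-O2, and two break, H7-C7 and O1-H1. C7-O1 rises to a double bond and C8-O2 drops to a single bond.

What should happen, judging from the structures alone? The forecaster expected both hydrogens to travel through one cyclic arrangement of C7, O1, H1, O2, C8 and H7, with a single transition state and no intermediate. It reasoned that the difluoromethyl group would make H1 more acidic and would make C7 a poor source of hydride. O1-H1 should therefore change before H7-C8. The forecaster reasoned that a carbonyl group with no metal or acid to polarise it would require a high barrier, and that the poor hydride source would push it toward the upper end of the usual range. The forecaster expected an overall change close to thermoneutral, so the transition state should sit near the middle of the path.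

From here on, unless the sentence names something else, read every energy as electronic energy at B3LYP-D3(BJ)/def2-SVP in the gas phase and every barrier as measured from the complex of the two partners. Likewise, charges are IAO charges and bond orders are Wiberg bond orders in the IAO basis.

The atoms to watch are H7 and H1, each lying between two partners: at 1% of the stretch of the path in which the bonds change, the electronic energy at B3LYP-D3(BJ)/def2-SVP in the gas phase is 18.2 kcal/mol above the complex of the two partners, with H7-C8 at 1.82 Å (bond order 0.06), H1-O2 at 1.55 Å (0.14), H7-C7 at 1.10 Å (0.87), O1-H1 at 0.98 Å (0.73).

How many stages does the path have? The blind forecast that the path would run in one stage holds: along the path the bonds change in one stage.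

Do the bonds change together or one after the other? Along the path H1-O2 and H7-C8 change together. The blind forecast that O1-H1 would change before H7-C8 along the path stays open: the calculation does not settle it.

Where does the transition state lie? The transition state lies at 32% of the stretch of the path in which the bonds change. At the transition state, H7-C7 and H7-C8 are about equally far along. As for its position, the blind forecast that the transition state would be central holds: early or late is judged here by the bond orders: on average the four forming and breaking bonds have come 52% of their way at the transition state (early under 40%, late over 60%), which makes it central; the place on the way, in per cent of the stretch, is a second measure.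

How high is the climb? The calculation gives a barrier of 43.4 kcal/mol in electronic energy above the complex of the two partners at ωB97M-V/def2-TZVP//B3LYP-D3(BJ)/def2-SVP in the gas phase, beside a barrier of 38.0 kcal/mol in electronic energy above the complex of the two partners at B3LYP-D3(BJ)/def2-SVP in the gas phase. The blind forecast of 38.0 kcal/mol for the barrier in electronic energy above the complex of the two partners at B3LYP-D3(BJ)/def2-SVP in the gas phase proved exactly right, which counts as a hit.

Now H7 and H1 once more: at 78% of the stretch of the path in which the bonds change, the electronic energy at B3LYP-D3(BJ)/def2-SVP in the gas phase is 26.2 kcal/mol above the complex of the two partners, with H7-C8 at 1.12 Å (bond order 0.84), H1-O2 at 0.98 Å (0.79), H7-C7 at 1.78 Å (0.09), O1-H1 at 1.74 Å (0.08).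

At 78% of that stretch the path is not yet at its end: the energy there lies 11.4 kcal/mol above the minimum at the product end of the path. Overall there is a reaction energy that comes to 14.8 kcal/mol in electronic energy between the minima at the two ends of the path at B3LYP-D3(BJ)/def2-SVP in the gas phase. At this level and between these minima, the step is more uphill than the nearly thermoneutral change that the forecaster expected.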